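`[CH3:4][OH:2].C[C:5](C)=[N:8]C1CCCC1`

The group on N8 is the one difference: a cyclopentyl ring in `C[C:5](C)=[N:8]C1CCCC1`, a pentafluorophenyl ring in `C[C:5](C)=[N:8]c1c(F)c(F)c(F)c(F)c1F`. The two methyl groups on C5 and the carbon-nitrogen double bond are shared, and each partner meets the same alcohol, `CO`. The cyclopentyl case as drawn is `[CH3:4][OH:2].C[C:5](C)=[N:8]C1CCCC1>>[CH2:4]=[O:2].C[CH:5](C)[NH:8]C1CCCC1`, and the pentafluorophenyl case is `[CH3:4][OH:2].C[C:5](C)=[N:8]c1c(F)c(F)c(F)c(F)c1F>>[CH2:4]=[O:2].C[CH:5](C)[NH:8]c1c(F)c(F)c(F)c(F)c1F`. H2 leaves O2 and lands on N8, while H4 leaves C4 and lands on C5. H2-N8 and H4-C5 are the new bonds; O2-H2 and H4-C4 break. C5-N8 drops to a single bond, C4-O2 rises to a double bond, and formaldehyde, `C=O`, leaves beside the amine. Seen from the reacting atoms, the changed group sits directly on N8, an atom that gains a bond, and C5 is the neighbour of N8.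

What does this swap do to the barrier? And what does it do to the bonds around N8? Barriers are counted from the separated molecules; unless something else is named they are given in electronic energy, in the gas phase, at ωB97M-V/def2-TZVP//B3LYP-D3(BJ)/def2-SVP. In the calculation, from the pentafluorophenyl member to the cyclopentyl member the barrier in electronic energy above the separated molecules at ωB97M-V/def2-TZVP//B3LYP-D3(BJ)/def2-SVP in the gas phase goes down by 6.6 kcal/mol, from 34.8 kcal/mol to 28.2 kcal/mol.

Now the two transition states. The transition state is central in both members. By bond order is meant the Wiberg bond order in the IAO basis, at B3LYP-D3(BJ)/def2-SVP.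

Start at the atom that carries the group. The new bond there is H2-N8. H2-N8 at the transition state of the cyclopentyl member, 1.08 Å, is shorter than that bond at the transition state of the pentafluorophenyl member, 1.15 Å, and the share of its change in bond order that H2-N8 has made at the transition state of the cyclopentyl member, 75%, is larger than that at the transition state of the pentafluorophenyl member, 65%. That same hydrogen is leaving O2. How does O2-H2 stand? O2-H2 at the transition state of the cyclopentyl member, 1.54 Å, is longer than that bond at the transition state of the pentafluorophenyl member, 1.36 Å, and the share of its change in bond order that O2-H2 has made at the transition state of the cyclopentyl member, 77%, is larger than that at the transition state of the pentafluorophenyl member, 65%. Then the other hydrogen, H4, passing from C4 to C5. H4-C5 at the transition state of the pentafluorophenyl member, 1.49 Å, is shorter than that bond at the transition state of the cyclopentyl member, 1.56 Å. The two members are about the same in the H4-C4 distance, the share of its change in bond order that H4-C5 has made and the share of its change in bond order that H4-C4 has made, all at the transition state.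

How do the bonds stand against each other inside each transition state? On the one side, at the transition state of the cyclopentyl member, O2-H2 and H2-N8 are about equally far along, and at the transition state of the cyclopentyl member, H4-C5 is less advanced than H2-N8. On the other side, O2-H2 and H2-N8 are about equally far along at the transition state of the pentafluorophenyl member, and H2-N8 is further along than H4-C5 at the transition state of the pentafluorophenyl member. For the hydrogen H4 in the two structures, at the transition state of the cyclopentyl member, H4-C4 and H4-C5 are about equally far along, and at the transition state of the pentafluorophenyl member, H4-C4 and H4-C5 are about equally far along.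

Where does the step end? As computed, the reaction energy in electronic energy between the separate, relaxed molecules of the two sides at ωB97M-V/def2-TZVP//B3LYP-D3(BJ)/def2-SVP in the gas phase for the cyclopentyl member, 2.4 kcal/mol, is higher than that for the pentafluorophenyl member, 0.6 kcal/mol.

Does the barrier go with the O2-H2 distance at the transition state?

In this pair the lower barrier in electronic energy above the separated molecules at ωB97M-V/def2-TZVP//B3LYP-D3(BJ)/def2-SVP in the gas phase goes with the longer O2-H2 distance at the transition state.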